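`C1CC([C@H:2]2[CH:1]=[N:9][CH2:5]2)C1>>C1CC(/[CH:2]=[CH:1]\[N:9]=[CH2:5])C1`

`CCOC(=O)[C@H:2]1[CH:1]=[N:9][CH2:5]1>>CCOC(=O)/[CH:2]=[CH:1]\[N:9]=[CH2:5]`

The two reactions shown share their class: either one, taken from left to right as drawn, is a four-electron ring opening of a 1-azetine.

Same skeleton in both reactions: on the left-hand side, a four-membered ring of three carbons and one nitrogen with a single substituent; on the right-hand side, an open chain of those four atoms with two double bonds. Note for later: the ring runs C2, C1, N9, C5 and back to C2. The C2-C5 bond breaks, so the ring is gone and C2 and C5 are the chain ends. C2-C1 rises to a double bond, N9-C5 rises to a double bond, and C1-N9 drops to a single bond. The one group that changes sits on C2, so directly on an atom whose bonds change: on the left C2 is a ring carbon, on the right an end of the double bond to C1. The cyclobutyl member carries it through a carbon of its own four-membered ring, the ethoxycarbonyl member through the carbonyl carbon.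

Gas phase and electronic energy are common to the four reaction energies; lower means more negative or less positive, and a lower member is named only where the two differ by more than 1.0 kcal/mol; for both members the reaction energy is taken between the reactant and the product, each at its lowest located minimum, right-hand side less left-hand side; the same structures, those optimised at B3LYP-D3(BJ)/def2-SVP, are used at both levels.

The cyclobutyl member's reaction energy at B3LYP/def2-SVP amounts to -11.7 kcal/mol, the ethoxycarbonyl member's to -9.8 kcal/mol; the difference comes to 1.9 kcal/mol, and the lower value belongs to the cyclobutyl member.

At B3LYP-D3(BJ)/def2-SVP the cyclobutyl member shows a reaction energy of -10.4 kcal/mol, the ethoxycarbonyl member one of -10.1 kcal/mol: a difference of 0.3 kcal/mol, too close to call.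

On paper, the ethoxycarbonyl member's reaction forwards and the cyclobutyl member's backwards add up to an exchange, whose energy is the ethoxycarbonyl member's reaction energy less the cyclobutyl member's.

As the level changes, the cyclobutyl member's reaction energy shifts by +1.3 kcal/mol, the ethoxycarbonyl member's by -0.3 kcal/mol; the difference reads +1.9 kcal/mol at B3LYP/def2-SVP and +0.3 kcal/mol at B3LYP-D3(BJ)/def2-SVP and so changes by 1.6 kcal/mol.

For 399 pairs from 336 reactions of the class, this change of level shifts a reaction energy by 1.0 kcal/mol and the difference within a pair by 0.3 kcal/mol, median sizes; in eight pairs out of ten the difference changes by at most 0.7 kcal/mol; a lower member can be named at B3LYP/def2-SVP in 312 pairs: at B3LYP-D3(BJ)/def2-SVP the same member is lower in 297, the other in 1, and the call is too close in 14; this pair was itself counted.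

On a further pair from this class, carry the difference at B3LYP/def2-SVP over unchanged; eight times out of ten the difference at B3LYP-D3(BJ)/def2-SVP lies within 0.7 kcal/mol of that; of the 312 ranked pairs the ranking survives in 297; the 0.3 kcal/mol of a difference compares with 1.0 kcal/mol for a reaction energy on its own: at least double; what is measured is the change of level, not the error of either level.

For this pair the rule is off by 1.6 kcal/mol, a miss outside the 0.7 kcal/mol that covers eight pairs in ten; at B3LYP/def2-SVP the lower reaction energy belongs to the cyclobutyl member; at B3LYP-D3(BJ)/def2-SVP the call is too close.

How often such an estimate holds was counted on some computed cases of the class; for further cases it may hold less often.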